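Start with me at the reactant end of the path, where the drawing holds two separate molecules. Here is the step as drawn: `C[C:2]#[N+:8][CH2-:7].CCC(=O)[C:1](C)=[CH2:4]>>CCC(=O)[C@@:1]1(C)[CH2:7][N:8]=[C:2](C)[CH2:4]1`. As drawn, from left to right, this step is a 1,3-dipolar cycloaddition of a nitrile ylide to an alkene.

Take the left-hand partner, `[CH2-:7][N+:8]#[C:2]C`. Can you find its labelled atoms? C2 carries a methyl group and stands in a triple bond to N8. N8 has a positive formal charge and is joined to C7, a methylene end with a negative formal charge. Now the other partner, `[CH2:4]=[C:1](C)C(=O)CC`. C1 carries a methyl group and a carbonyl group with an ethyl group on it, and it stands in a double bond to C4, a methylene end.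

What has to happen to reach the right-hand side? Read the new connections off the drawing: C2 is joined to C4, and C7 is joined to C1. Two bonds form, C2-C4 and C7-C1, C4-C1 drops to a single bond, and C2-N8 drops from a triple to a double bond. Count the ring in the molecule on the right: it has five atoms. C1 there holds four carbon neighbours: the methyl group, the carbonyl carbon, C7 and C4. The carbonyl group itself stays outside the ring and keeps its drawn double bond to oxygen.

We can now walk the path, with two conventions in hand. Unless something else is named, barriers are counted from the complex of the two partners and given in electronic energy, in the gas phase, at B3LYP-D3(BJ)/def2-SVP. The bond orders are of Wiberg's kind, in the IAO basis.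

Keep your eye on C2-C4 and C7-C1: at 24% of the stretch of the path in which the bonds change, the electronic energy at B3LYP-D3(BJ)/def2-SVP in the gas phase is 3.4 kcal/mol above the complex of the two partners, with C2-C4 at 2.51 Å (bond order 0.16), C7-C1 at 2.84 Å (0.08).

Where does the transition state lie? 36% of the stretch of the path in which the bonds change lies before the transition state. How high does it stand? In the calculation that is a 4.0 kcal/mol barrier in electronic energy above the complex of the two partners at B3LYP-D3(BJ)/def2-SVP in the gas phase. Beside it stands a 6.6 kcal/mol barrier in electronic energy above the complex of the two partners at ωB97M-V/def2-TZVP//B3LYP-D3(BJ)/def2-SVP in the gas phase. And how far have the forming bonds come in bond order at that saddle point? At the transition state the two forming bonds stand, on average, at 20% of their change in bond order; under 40% counts as early and over 60% as late, so it is early; the per cent of the stretch measures something else, the place on the way. The path has a single stage.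

Return to C2-C4 and C7-C1: at 51% of the stretch of the path in which the bonds change, the electronic energy at B3LYP-D3(BJ)/def2-SVP in the gas phase is 1.6 kcal/mol above the complex of the two partners, with C2-C4 at 2.14 Å (bond order 0.47), C7-C1 at 2.51 Å (0.28).

The path goes on beyond the point at 51% of that stretch: the energy there is still 63.3 kcal/mol above the minimum at the product end of the path. For the step as a whole, the calculation gives a reaction energy that comes to -61.7 kcal/mol in electronic energy between the minima at the two ends of the path at B3LYP-D3(BJ)/def2-SVP in the gas phase. For steps of this kind the more reliable ωB97M-V/def2-TZVP puts the reaction energy about 8 kcal/mol lower than B3LYP-D3(BJ)/def2-SVP does, which would make it about -70 kcal/mol for this step.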